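Question: for the ring opening `C=[C:1]1[C-:5](C)[C@H:9](C)[N@H+:2]1N>>C=[C:1](/[C:5](C)=[CH:9]\C)[NH:2]N`, how high is the barrier, and how does that number move when the level of theory is changed?

Answer. Start with the reactant `C=[C:1]1[C-:5](C)[C@H:9](C)[N@H+:2]1N` as drawn. The atoms C1, C5, C9 and N2 make up a ring of four. C1 carries a methylene group outside the ring and is bonded to both C5 and N2. C5 carries a methyl group and a formal negative charge. C9 carries a methyl group and a hydrogen and is bonded to C5 and N2. N2 carries a hydrogen, an amino group and a formal positive charge. The two charges sit on ring atoms that share no bond.

In the product `C=[C:1](/[C:5](C)=[CH:9]\C)[NH:2]N` both formal charges are gone and the chain is open. N2-C9 breaks, while N2 stays attached to C1 with its hydrogen and its amino group. C5-C9 rises to a double bond. At the saddle point the reacting atoms form a ring of four atoms.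

The saddle point and the minima on both sides of it were optimised at B3LYP-D3(BJ)/def2-SVP; every other level is a single point on those structures. As a convention, energies are given in electronic energy at B3LYP-D3(BJ)/def2-SVP in the gas phase, unless something else is named, and a barrier is counted from the minimum at the reactant end of the path.

How high is the climb at the level of the optimisation, and what lies at the other end of the path? The calculation gives a barrier of 13.1 kcal/mol in electronic energy above the minimum at the reactant end of the path at B3LYP-D3(BJ)/def2-SVP in the gas phase. For the whole step it gives a reaction energy of -52.5 kcal/mol in electronic energy between the minima at the two ends of the path at B3LYP-D3(BJ)/def2-SVP in the gas phase.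

What does the same functional give once its dispersion term is taken away? The calculation gives a barrier of 13.1 kcal/mol in electronic energy above the minimum at the reactant end of the path at B3LYP/def2-SVP//B3LYP-D3(BJ)/def2-SVP in the gas phase. Looked at more finely, at B3LYP-D3(BJ)/def2-SVP, in electronic energy, the D3(BJ) dispersion term moves the barrier, counted from the minimum at the reactant end of the path, by 0.1 kcal/mol, which counts as about the same. The reaction energy comes out as a reaction energy of -52.1 kcal/mol in electronic energy between the minima at the two ends of the path at B3LYP/def2-SVP//B3LYP-D3(BJ)/def2-SVP in the gas phase.

What does the next functional give, now with the other basis set? The calculation gives a barrier of 15.4 kcal/mol in electronic energy above the minimum at the reactant end of the path at M06-2X/def2-TZVP//B3LYP-D3(BJ)/def2-SVP in the gas phase. Against the level of the optimisation, going from B3LYP-D3(BJ)/def2-SVP to M06-2X/def2-TZVP//B3LYP-D3(BJ)/def2-SVP, in electronic energy in the gas phase, raises the barrier, counted from the minimum at the reactant end of the path, by 2.3 kcal/mol. For the whole step it gives a reaction energy of -52.2 kcal/mol in electronic energy between the minima at the two ends of the path at M06-2X/def2-TZVP//B3LYP-D3(BJ)/def2-SVP in the gas phase.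

What does the remaining functional give in that same basis set? The calculation gives a barrier of 15.2 kcal/mol in electronic energy above the minimum at the reactant end of the path at ωB97M-V/def2-TZVP//B3LYP-D3(BJ)/def2-SVP in the gas phase. For the whole step it gives a reaction energy of -51.2 kcal/mol in electronic energy between the minima at the two ends of the path at ωB97M-V/def2-TZVP//B3LYP-D3(BJ)/def2-SVP in the gas phase. Against the level of the optimisation, going from B3LYP-D3(BJ)/def2-SVP to ωB97M-V/def2-TZVP//B3LYP-D3(BJ)/def2-SVP, in electronic energy in the gas phase, raises the barrier, counted from the minimum at the reactant end of the path, by 2.1 kcal/mol.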